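`O[C:6]1=[CH:8][CH:9]=[N:2]C1`

Student: How high is the barrier for this ring closure, and how does the number move when the level of theory is changed?

Tutor: Start with the bonds, named by their labels. One bond has to be made: C6-N2 forms. No bond is broken outright. The other three changes are changes of order along the chain from C6 to N2. C6-C8 drops to a single bond, C9-C8 rises to a double bond, and C9-N2 drops to a single bond. You can read all of this off the labelled reaction `O[C:6]1=[CH:8][CH:9]=[N:2]C1>>O[C:6]12C[N:2]1[CH:9]=[CH:8]2`.

Now look at the two structures. The reactant `O[C:6]1=[CH:8][CH:9]=[N:2]C1` is a five-membered ring in which C6 carries the hydroxyl group and is joined to N2 through a methylene carbon. In the product `O[C:6]12[CH:8]=[CH:9][N:2]1C2` nitrogen and C6 are bonded directly, so the molecule has become bicyclic, and the hydroxyl group stays on C6. At the saddle point the reacting atoms C6 and N2 form a ring of three atoms with the spectator methylene carbon, while the changing bonds make a larger ring through C6, C8, C9 and N2.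

That leaves the questions you asked. How high is the climb to that saddle point? What does each further level make of it?

Before any energy we need a convention: barriers are counted from the minimum at the reactant end of the path; unless something else is named they are given in electronic energy, in the gas phase, at B3LYP-D3(BJ)/def2-SVP. The saddle point and the minima on both sides of it were optimised at that level, and every other level is a single point on those same structures.

At the geometry's own level, the closure has a 70.7 kcal/mol barrier in electronic energy above the minimum at the reactant end of the path at B3LYP-D3(BJ)/def2-SVP in the gas phase. The product end of the path comes with a reaction energy in electronic energy between the minima at the two ends of the path at B3LYP-D3(BJ)/def2-SVP in the gas phase that comes to 59.7 kcal/mol.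

Next, take away the dispersion correction and keep the basis set. The calculation then finds a 70.3 kcal/mol barrier in electronic energy above the minimum at the reactant end of the path at B3LYP/def2-SVP//B3LYP-D3(BJ)/def2-SVP in the gas phase. Set against the starting level, in electronic energy in the gas phase, the change from B3LYP-D3(BJ)/def2-SVP to B3LYP/def2-SVP//B3LYP-D3(BJ)/def2-SVP moves the barrier, counted from the minimum at the reactant end of the path, by 0.4 kcal/mol, which counts as about the same. For the two ends of the path we get a reaction energy in electronic energy between the minima at the two ends of the path at B3LYP/def2-SVP//B3LYP-D3(BJ)/def2-SVP in the gas phase that comes to 59.1 kcal/mol.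

The third level is the remaining one. It assigns the step a 69.0 kcal/mol barrier in electronic energy above the minimum at the reactant end of the path at ωB97M-V/def2-TZVP//B3LYP-D3(BJ)/def2-SVP in the gas phase, and the path as a whole has a reaction energy in electronic energy between the minima at the two ends of the path at ωB97M-V/def2-TZVP//B3LYP-D3(BJ)/def2-SVP in the gas phase that comes to 55.2 kcal/mol. As for the shift, in electronic energy in the gas phase, the change from B3LYP-D3(BJ)/def2-SVP to ωB97M-V/def2-TZVP//B3LYP-D3(BJ)/def2-SVP lowers the barrier, counted from the minimum at the reactant end of the path, by 1.6 kcal/mol.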